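What could the forecaster see, and what could it not? It had the structures and the list of changing bonds, and it had no energy and no length from any calculation. The step as drawn is `C1CC[NH+:4](C1)[C@](OCC(F)(F)F)(c1c(O)c2sccc2s1)[O-:7].[O:2]=[c:9]1cccc[nH:1]1>>c12sccc2sc(c1O)[C@@](OCC(F)(F)F)([N:4]1CCCC1)[OH:7].[OH:2][c:9]1[n:1]cccc1`. The drawing shows a proton relay via 2-pyridone which converts a zwitterionic tetrahedral adduct into the neutral form.

What can be read off the drawing? On the left, O7 bears the negative formal charge and N4 the positive one, and N4 carries H4. The pyridone carries H1 on N1, and O2 sits on C9. Two bonds form, O7-H1 and H4-O2, and two break, N4-H4 and N1-H1. Three things have to be known: how high the barrier is, and how long each of the two forming bonds is at the transition state.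

The forecaster reasoned that separated charges on atoms bonded to the same carbon should be very unfavourable. It expected O7 to remain a very strong base and N4 to be a very strong acid. The forecaster concluded that both transfers should be driven downhill. Any barrier should come mostly from tightening the ring formed by the two molecules. For the geometry, the forecaster judged O7 to be the strongest base present. It pictured H1 in the transition state as roughly shared and closer to O7. It expected H4 to stay on N4, since O2 should become strongly basic only once N1 had lost H1.

Where do the numbers come from? A neural network potential named OrbMol v2 gave the energies and structures. Counting starts at the minimum on the reactant side, in gas-phase electronic energy, unless noted; at the start of the path the molecules form one complex.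

How high, then, is the step? First comes the energy of the whole step, a 1.7 kcal/mol reaction energy, from start to end of the path, with the products together as one complex. At this level the step is slightly uphill, so the guess that both transfers would be driven downhill did not hold. The climb to the transition state comes out as a 6.4 kcal/mol barrier. The blind forecast of 2.5 kcal/mol for the barrier was 3.9 kcal/mol too low. The path was traced from a single starting conformer.

How far has each bond changed at the saddle point? GFN2-xTB provided the bond orders, of Wiberg's kind. The two forming bonds show a bond order of 0.52 for O7-H1 in the transition state and a bond order of 0.21 for H4-O2. The two breaking bonds show a bond order of 0.68 for N4-H4 and a bond order of 0.34 for N1-H1. The carbonyl bond of the pyridone, drawn double, has a bond order of 1.36 for O2-C9.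

What do the lengths add for H1? Both of its partners have to be looked at. On the side of N1, the reactant has N1-H1 measuring 1.04 Å at the start of the path, and the saddle point has N1-H1 of length 1.37 Å at the saddle. On the side of O7, the product has O7-H1 of length 1.00 Å at the product end, and the saddle point has O7-H1 of length 1.13 Å at the transition state. The forecast of 1.20 Å for O7-H1 lay 0.07 Å too long.

And H4? On the side of N4, the reactant has N4-H4 at 1.04 Å at the path's start, and the saddle point has an N4-H4 distance of 1.10 Å at the saddle point. On the side of O2, the product has an H4-O2 length of 1.01 Å at the product end, and the saddle point has H4-O2 measuring 1.46 Å at the saddle point. The forecast of 1.50 Å for H4-O2 lay 0.04 Å too long. The potential stands in for ωB97M-V in def2-TZVPD. To match DFT on similar steps, the energy of the saddle point was lowered by three tenths of a kcal/mol.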